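`Br[C:2]#[N+:6][O-:5].O=C1C=C(Cl)C(=O)[CH:3]=[CH:8]1`

Two bonds have to be made, both between the two molecules: C2-C8 forms and O5-C3 forms. No bond breaks outright in this step. C2-N6 drops to a double bond, and C8-C3 drops to a single bond. The first molecule is bromonitrile oxide, `Br[C:2]#[N+:6][O-:5]`, an open chain of four heavy atoms: bromine on C2, C2 triply bonded to N6, and N6 singly bonded to O5. As drawn, N6 carries a formal positive charge and O5 a formal negative charge. The second molecule is chloro-para-benzoquinone, `O=C1C=C(Cl)C(=O)[CH:3]=[CH:8]1`, a six-membered ring with two carbonyl groups opposite each other and two ring double bonds between them. One of these double bonds joins C3 and C8, and each of these two carbons bears one hydrogen and no other substituent. The other double bond has chlorine on one of its carbons and hydrogen on the other. C3 and C8 each have a carbonyl carbon as a ring neighbour. The carbonyl carbon next to C3 is also bonded to the carbon bearing chlorine, which places the chlorine two ring bonds from C3 and three from C8. At the transition state the reacting atoms form a ring of five atoms: C2, N6, O5, C3 and C8. The product, `O=C1C=C(Cl)C(=O)[C@@H:3]2[O:5][N:6]=[C:2](Br)[C@H:8]12`, is a bicycle, with a five-membered isoxazoline ring fused to the six-membered ring at C3 and C8. O5 stays attached to N6 and is now attached to C3 as well. C2 is now attached to C8, keeps its bromine, and has its double bond to N6 inside the new ring. The formal charges are gone. C3 and C8 are the two fusion carbons, each keeping its hydrogen, and both are drawn as stereocentres. Both carbonyl groups remain in the six-membered ring, and the chlorine remains on its ring double bond. For this reaction's class there is a card, counted over 54 reactions that we computed ourselves; as drawn, each is a 1,3-dipolar cycloaddition of a nitrile oxide to an alkene, and each has a path that joins its two ends; all of them pair a nitrile oxide with a doubly activated cyclic alkene; of this reaction the same holds, and the card was counted without it. At ωB97M-V/def2-TZVP//B3LYP-D3(BJ)/def2-SVP in the gas phase, all energies are electronic; a barrier counts from the separated molecules. On the card the middle eight tenths of the barriers run from 5.1 kcal/mol to 12.6 kcal/mol, around a median of 7.4 kcal/mol: that median is the estimate for this reaction. How far such an estimate carries, the members show: left out in turn and given the median of the others, they are missed by 2.3 kcal/mol on the mean; for 56% of them the estimate lies within two kcal/mol. This reaction's barrier from the calculation itself is 7.1 kcal/mol. That lies inside the span of the card's middle eight tenths. The estimate missed by 0.3 kcal/mol, too high; that is smaller than the card's mean error of 2.3 kcal/mol. At the saddle point, for C2-C8 the card's middle eight tenths run from 2.11 Å to 2.24 Å; the median of all, 2.16 Å, is the estimate; the calculated length, 2.21 Å, lies 0.05 Å from it; for O5-C3 the card's middle eight tenths run from 2.20 Å to 2.38 Å; the median of all, 2.29 Å, is the estimate; the calculated length, 2.31 Å, lies 0.02 Å from it. O5-C3 is the longer of the two forming bonds in the card's estimate and in the calculation alike. By how far its bonds have changed, this is an early transition state.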